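`CCC(=O)[C:5]1=[C:2](C)[CH2:4][S:1](=O)(=O)[CH2:9]1>>CCC(=O)[C:5]([C:2](C)=[CH2:4])=[CH2:9].O=[S:1]=O`

`CO[C:5]1=[C:2](C)[CH2:4][S:1](=O)(=O)[CH2:9]1>>CO[C:5]([C:2](C)=[CH2:4])=[CH2:9].O=[S:1]=O`

One class holds both reactions shown: taken from left to right as drawn, either one is a cheletropic loss of sulfur dioxide from a 3-sulfolene to a diene.

The single change between the two structures is the group on C5: a propanoyl group in the propanoyl member, a methoxy group in the methoxy member. The propanoyl group is joined to C5 through its carbonyl carbon, the methoxy group through its oxygen. On the left-hand side of each reaction stands one molecule, a five-membered ring of S1, C4, C2, C5 and C9, with two oxygen atoms on S1 and a double bond between C2 and C5. On the right-hand side stand two molecules, an open-chain diene and sulfur dioxide. Two bonds break, C4-S1 and C9-S1, and the ring is gone. C4-C2 rises to a double bond, C5-C9 rises to a double bond, and C2-C5 drops to a single bond. On both sides the changed group stands directly on C5, an atom of two of these bonds, C2-C5 and C5-C9. On the left-hand side, C5 is two bonds away from S1.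

The same structures, those optimised at B3LYP-D3(BJ)/def2-SVP, are used at both levels; both reaction energies are defined alike: the difference between the separate, relaxed molecules of the two sides, with the left-hand side subtracted; only the level changes; the reaction energies stay electronic and in the gas phase; two reaction energies within 1.0 kcal/mol of each other are too close to call; otherwise the more negative one is named as the lower.

The reaction energies at B3LYP-D3(BJ)/def2-SVP are 12.3 kcal/mol (the propanoyl member) and 5.0 kcal/mol (the methoxy member): the methoxy member is lower in reaction energy by 7.3 kcal/mol.

The propanoyl member's reaction energy at ωB97M-V/def2-TZVP amounts to 20.0 kcal/mol, the methoxy member's to 14.5 kcal/mol: the methoxy member is lower in reaction energy by 5.5 kcal/mol.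

Subtracting the propanoyl member's reaction energy from the methoxy member's gives the energy of a formal exchange: the methoxy member's reaction forwards, the propanoyl member's backwards.

From B3LYP-D3(BJ)/def2-SVP to ωB97M-V/def2-TZVP, +7.7 kcal/mol is the shift of the propanoyl member's reaction energy and +9.5 kcal/mol that of the methoxy member's; with its sign, the difference is -7.3 kcal/mol before and -5.5 kcal/mol after the change, 1.8 kcal/mol apart.

The count for this class covers 397 pairs built from 293 reactions: the median shift of a reaction energy is 9.1 kcal/mol in size, the median change of a difference 0.7 kcal/mol; eight in ten differences change by 1.5 kcal/mol or less; of 300 pairs with a lower member at B3LYP-D3(BJ)/def2-SVP, that member is still the lower at ωB97M-V/def2-TZVP in 269, the other one in none, and the call is too close in 31; this pair was itself counted.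

For one more pair from the class, the difference at B3LYP-D3(BJ)/def2-SVP serves as the estimate at ωB97M-V/def2-TZVP, to within 1.5 kcal/mol eight times out of ten; in 269 of the 300 ranked pairs the lower member stays the same; for a single reaction energy the median shift is 9.1 kcal/mol, two times the difference's 0.7 kcal/mol or more; what is measured is the change of level, not the error of either level.

Carried over unchanged, this pair's difference would be off by 1.8 kcal/mol, outside the 1.5 kcal/mol allowed; at B3LYP-D3(BJ)/def2-SVP as at ωB97M-V/def2-TZVP, the lower reaction energy belongs to the methoxy member.

How often such an estimate holds was counted on some computed cases of the class; for further cases it may hold less often.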